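In the reactant `C=[CH:7]/[N:1]=C(\N)O`, the reacting atoms C7 and N1 are directly bonded to each other. C7 is the inner carbon of a vinyl group: it carries H7 and is joined by a carbon-carbon double bond to a terminal methylene group. N1 is the nitrogen that bears this vinyl group, and it carries no hydrogen. Its other bond is a double bond to a carbon that bears an amino group and a hydroxyl group. The step is drawn as `C=[CH:7]/[N:1]=C(\N)O>>C=[C-:7]/[NH+:1]=C(\N)O`. The bonds that change in this step: a hydrogen-nitrogen bond forms and a carbon-hydrogen bond breaks; the members of its class, steps that start from one molecule, drawn from two public data sets and recomputed here, share this pattern. Membership goes by the changing bonds and by which of them share an atom, not by what else the molecule bears; the largest member has 9 non-hydrogen atoms. The reactant is a neutral molecule with no formal charge on any atom. One molecule enters the step and one leaves it: the C7-H7 bond breaks, the N1-H7 bond forms, and the two bonds share H7, which passes between two adjacent atoms. In the product `C=[C-:7]/[NH+:1]=C(\N)O`, N1 bears the former H7 and a formal positive charge, while C7 bears a formal negative charge and has lost its hydrogen, so that the two opposite formal charges stand on adjacent atoms. Gas phase, electronic energies, barriers from the minimum at the reactant end of the path; the geometries come from B3LYP-D3(BJ)/def2-SVP. The barrier of this step: 85.1 kcal/mol at B3LYP/def2-SVP; 85.4 kcal/mol at B3LYP-D3(BJ)/def2-SVP; the move, +0.3 kcal/mol. Among the 223 steps of its class computed alike the median move is -0.2 kcal/mol; between -0.6 kcal/mol and +0.2 kcal/mol lie eight of ten: this step lies over the upper end of that span. A small median move, -0.2 kcal/mol: the allowance is what to mind; what carries over to a next step computed alike is the barrier at B3LYP/def2-SVP plus the class's median, with an allowance of 0.4 kcal/mol, as an estimate of the barrier at B3LYP-D3(BJ)/def2-SVP: the sum lay that near in eight of ten or more of the steps counted. This step itself: 85.1 kcal/mol at B3LYP/def2-SVP against 85.4 kcal/mol at B3LYP-D3(BJ)/def2-SVP, 0.3 kcal/mol apart; with the median added 84.9 kcal/mol, 0.5 kcal/mol apart: outside the allowance; for this one step adding the median widens the miss. This step belongs to the 223 steps counted.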